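`CC[S@@:5](=O)[O:1][CH2:6][C:7]#[C:9]c1ccccc1F`

Look at the ring of five atoms in which the bonds change: S5, O1, C6, C7 and C9, in the step drawn as `CC[S@@:5](=O)[O:1][CH2:6][C:7]#[C:9]c1ccccc1F>>CC[S:5](=O)(=[O:1])[C:9](c1ccccc1F)=[C:7]=[CH2:6]`. Walk round that ring with me. In the reactant, O1 links S5 to C6, C6 stands on the triple bond C9-C7, and C9 carries the fluorophenyl ring. On the product side, C9-S5 is a new bond and C6-O1 is lost. C7-C6 rises to a double bond, O1-S5 rises to a double bond, and C9-C7 goes from triple to double. As drawn, from left to right, this step is a [2,3] rearrangement of a propargyl sulfinate to an allenyl sulfone.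

How high is the barrier of this step? And which energy do you mean when you quote it? Start from the setting, unless another is named: electronic energy, ωB97M-V/def2-TZVP//B3LYP-D3(BJ)/def2-SVP, the gas phase, with a barrier measured from the reactant at its lowest located minimum. Here the step faces a barrier that comes to 26.1 kcal/mol in electronic energy above the reactant at its lowest located minimum at ωB97M-V/def2-TZVP//B3LYP-D3(BJ)/def2-SVP in the gas phase. Now bring in the vibrations, and you get a barrier that comes to 25.4 kcal/mol in electronic energy with zero-point energy above the reactant at its lowest located minimum at ωB97M-V/def2-TZVP//B3LYP-D3(BJ)/def2-SVP in the gas phase. Go on to the next kind of energy, and the step shows a barrier that comes to 24.7 kcal/mol in enthalpy above the reactant at its lowest located minimum at ωB97M-V/def2-TZVP//B3LYP-D3(BJ)/def2-SVP in the gas phase.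

What is a free energy of activation? It is the gap between the saddle point and the reactant that enters the rate constant in transition state theory. For this step you have a barrier that comes to 27.9 kcal/mol in free energy (harmonic, 1 atm) above the reactant at its lowest located minimum at ωB97M-V/def2-TZVP//B3LYP-D3(BJ)/def2-SVP in the gas phase. Change the standard state, and you have a barrier that comes to 27.9 kcal/mol in free energy (harmonic, 1 M) above the reactant at its lowest located minimum at ωB97M-V/def2-TZVP//B3LYP-D3(BJ)/def2-SVP in the gas phase. Now treat the soft vibrations another way, and the step shows a barrier that comes to 26.8 kcal/mol in free energy (low modes after Grimme, 1 atm) above the reactant at its lowest located minimum at ωB97M-V/def2-TZVP//B3LYP-D3(BJ)/def2-SVP in the gas phase. Change the standard state once again, and you arrive at a barrier that comes to 26.8 kcal/mol in free energy (low modes after Grimme, 1 M) above the reactant at its lowest located minimum at ωB97M-V/def2-TZVP//B3LYP-D3(BJ)/def2-SVP in the gas phase.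

What do these kinds of energy do at the level of the geometry itself? Going from electronic energy to enthalpy at B3LYP-D3(BJ)/def2-SVP in the gas phase lowers the barrier, counted from the reactant at its lowest located minimum, by 1.4 kcal/mol. Going from electronic energy to free energy (harmonic, 1 atm) at B3LYP-D3(BJ)/def2-SVP in the gas phase raises the barrier, counted from the reactant at its lowest located minimum, by 1.8 kcal/mol.

Next, keep the structures and change the method. Level after level on the same structures (the saddle point and the minima on both sides, from B3LYP-D3(BJ)/def2-SVP), the barrier in electronic energy above the reactant at its lowest located minimum in the gas phase reads 33.0 kcal/mol at B3LYP-D3(BJ)/def2-SVP, 26.4 kcal/mol at B3LYP-D3(BJ)/def2-TZVP, 34.0 kcal/mol at M06-2X/6-31G(d), 22.4 kcal/mol at PBE0-D3(BJ)/def2-TZVP and 26.1 kcal/mol at ωB97M-V/def2-TZVP. How far does each move from the geometry's own level? Going from B3LYP-D3(BJ)/def2-SVP to B3LYP-D3(BJ)/def2-TZVP//B3LYP-D3(BJ)/def2-SVP, in electronic energy in the gas phase, lowers the barrier, counted from the reactant at its lowest located minimum, by 6.6 kcal/mol. Going from B3LYP-D3(BJ)/def2-SVP to PBE0-D3(BJ)/def2-TZVP//B3LYP-D3(BJ)/def2-SVP, in electronic energy in the gas phase, lowers the barrier, counted from the reactant at its lowest located minimum, by 10.6 kcal/mol.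

Where does the step lead, then? The path ends with a reaction energy that comes to -0.4 kcal/mol in electronic energy between the minima at the two ends of the path at B3LYP-D3(BJ)/def2-SVP in the gas phase. The same path ends with a reaction energy that comes to -12.8 kcal/mol in electronic energy between the minima at the two ends of the path at ωB97M-V/def2-TZVP//B3LYP-D3(BJ)/def2-SVP in the gas phase.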